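Shown `O=C1C[C@@H]([N:8](CCC[CH2:3][Br:7])C2CCCCC2)c2ccccc21>>O=C1C[C@@H]([N+:8]2(C3CCCCC3)CCC[CH2:3]2)c2ccccc21.[Br-:7]`, the forecaster thought that separating charge within a neutral molecule would be the main cost.

In kind, the step is a ring closure in which an amine displaces bromide from its own chain.

In the structures as drawn, N8 carries a cyclohexyl group, a ring carbon next to the benzene ring and a chain of four carbons, and the chain ends at C3, which bears Br7. N8-C3 forms and C3-Br7 breaks. The product has a five-membered ring with a formal positive charge on its nitrogen, and bromide stands apart as an anion.

The forecaster reasoned that bromide should be a good leaving group on a weak carbon-bromine bond. It thought that an unhindered primary carbon should help as well. The forecaster judged that closing a five-membered ring would carry a small penalty. It reasoned that the departing bromide could be held by hydrogens near the developing ammonium center. Against these effects, the forecaster expected the two ring substituents on nitrogen to make quaternization harder. It thought that the aryl ketone framework would slightly reduce the nucleophilicity of the nitrogen. It also reasoned that the short tether would keep nitrogen, carbon and bromine from lying on a straight line. The polarizable alkyl groups should give some help with the charge. From that balance the forecaster inferred a single value for the barrier. The forecaster pictured a late and strongly polar transition state, and it reasoned that C3-Br7 should be strongly stretched there. It expected N8-C3 to be well developed at that point and to remain clearly longer than in the product.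

Geometries and energies come from OrbMol v2, a neural network potential. Gas-phase electronic energy is meant, and barriers count from the minimum at the reactant end of the path, unless said otherwise.

The calculation assigns the step a 28.8 kcal/mol barrier. The blind forecast of 23.0 kcal/mol for the barrier came out 5.8 kcal/mol too low. The step as a whole carries a reaction energy of 8.5 kcal/mol between the minima at the two ends of the path, where the products lie together as an ion pair. Only one starting conformer was followed.

The geometry comes next, and with it the bonding at the saddle point. Bond orders are Wiberg's, from GFN2-xTB. The computed transition state has an N8-C3 bond order of 0.36 at the transition state and a C3-Br7 bond order of 0.51.

For the bond to the leaving group, the optimised structures show C3-Br7 at 1.95 Å at the reactant end of the path and C3-Br7 at 2.56 Å at the transition state. The forecast of 2.55 Å for C3-Br7 came out 0.01 Å too short. The forming bond appears as N8-C3 at 2.00 Å at the transition state, set beside N8-C3 at 1.52 Å at the product end of the path. The blind forecast of 2.05 Å for N8-C3 at the transition state came out 0.05 Å too long. The potential's training target was ωB97M-V/def2-TZVPD, which it reproduces approximately. The uphill reaction energy belongs to the gas phase. A polar solvent stabilises the ammonium and bromide ions, and there such a ring closure runs downhill.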